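`n1c(N[C@H]2CN(CCC2)c2cc(c([c:8]c2OC)N(C(=O)/C=C/C)C[CH:6]=[CH2:5])C)ncc(c1-c1c[nH]c2ccccc12)Cl`

C5-C8 is the new bond here and C5-C6 becomes single, in the step drawn as `n1c(N[C@H]2CN(CCC2)c2cc(c([c:8]c2OC)N(C(=O)/C=C/C)C[CH:6]=[CH2:5])C)ncc(c1-c1c[nH]c2ccccc12)Cl>>C1N(C(/C=C/C)=O)c2c(C)cc(c(OC)[c:8]2[CH2:5][CH:6]1)N1C[C@H](Nc2ncc(Cl)c(n2)-c2c[nH]c3ccccc23)CCC1`. No bond on the drawing breaks.

Reading the reactant: C8 is the radical carbon of the benzene ring, and it carries no hydrogen. One neighbour of C8 bears the methoxy group; the other neighbour bears the amide nitrogen. That nitrogen holds the allyl group and the butenoyl group, whose own carbon-carbon double bond is drawn the same on both sides. C5 is the terminal methylene of the allyl group and C6 is its inner carbon, joined through a methylene to the nitrogen. The rest of the molecule, with the chlorine-bearing ring and the indole, is also drawn the same on both sides. In the product C5 is bonded to C8, and the unpaired electron sits on C6. In kind, the step is a closure of a six-membered ring by an aryl radical on an allyl group.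

What to pin down: how far apart are C5 and C8 at the transition state? How much of its change has C5-C6 gone through there?

The forming bond comes out as C5-C8 at 2.29 Å at the transition state, next to C5-C8 at 1.51 Å at the product end. For the other bond, the calculation finds a C5-C6 length of 1.32 Å at the reactant end, C5-C6 at 1.35 Å in the transition structure and C5-C6 at 1.49 Å at the end of the path.

Now the energy. How high is the barrier, and where does the step finish? For the energies, counting starts at the reactant-side minimum, with gas-phase electronic energy. OrbMol v2 (a neural network potential) provided the coordinates and energies. This closure has a barrier of 6.1 kcal/mol. Its energy balance is a reaction energy of -36.9 kcal/mol from start to end of the path. A single starting conformer lies behind the barrier. The potential approximates ωB97M-V with def2-TZVPD.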